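`C[CH:7]=[N+:1]=[N-:6].COc1ccccc1C[C:8]#[CH:2]`

The bonds that have to be made are C7-C8 and N6-C2, in `C[CH:7]=[N+:1]=[N-:6].COc1ccccc1C[C:8]#[CH:2]>>COc1ccccc1C[C:8]1=[CH:2][N:6]=[N:1][C@H:7]1C`. No bond is drawn as cut outright. What has to give way is multiple bonding: C7-N1 drops to a single bond, and C8-C2, drawn triple in the alkyne, stands double in the ring of the product.

Reading the partners atom by atom helps to place these changes. In the diazo compound, C7 carries a hydrogen and the methyl group, N1 is the central nitrogen with the formal positive charge, and N6 is the terminal nitrogen with the formal negative charge. In the alkyne, C2 is the terminal carbon with its hydrogen, and C8 carries the methylene link to the benzene ring, whose methoxy group stands ortho to that link. The methoxy group and the benzene ring stay outside the drawn bond changes. The drawing joins C7 to the inner alkyne carbon C8 and N6 to the terminal carbon C2. The product holds a five-membered ring of C7, N1, N6, C2 and C8, and C7 is a stereocentre there.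

The step drawn here, read from left to right, is a 1,3-dipolar cycloaddition of a diazo compound to an alkyne.

Two conventions apply to everything that comes next. Charges are IAO charges and bond orders are Wiberg bond orders in the IAO basis. Energies are given in electronic energy at B3LYP-D3(BJ)/def2-SVP in the gas phase and a barrier is counted from the complex of the two partners, unless something else is named.

At the transition state the reacting atoms form a ring of five atoms. Where on the path does this transition state lie? The transition state is reached at 31% of the stretch of the path in which the bonds change. How far have the two forming bonds come there? At the transition state the two forming bonds stand, on average, at 26% of their change in bond order; under 40% counts as early and over 60% as late, so it is early; the per cent of the stretch measures something else, the place on the way. How high is the barrier to reach it? The calculation gives a 17.0 kcal/mol barrier at B3LYP-D3(BJ)/def2-SVP in the gas phase, in electronic energy, above the complex of the two partners. Beside it stands a 19.2 kcal/mol barrier at ωB97M-V/def2-TZVP//B3LYP-D3(BJ)/def2-SVP in the gas phase, in electronic energy, above the complex of the two partners. The path runs in one stage.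

The atoms to look at next are C7 and C8, and N6 and C2. In the calculation, at 51% of the stretch of the path in which the bonds change, the electronic energy at B3LYP-D3(BJ)/def2-SVP in the gas phase is 9.1 kcal/mol above the complex of the two partners, with C7-C8 at 2.01 Å (bond order 0.61), N6-C2 at 2.12 Å (0.53). The same pairs of atoms, C7 with C8 and N6 with C2, are the ones to read once again. On the computed path, at 98% of that stretch the energy is -43.5 kcal/mol, with C7-C8 at 1.53 Å (bond order 0.98), N6-C2 at 1.57 Å (1.00).

At 98% of that stretch the path is not yet at its end: the energy there lies 7.7 kcal/mol above the minimum at the product end of the path. The step has a reaction energy of -51.2 kcal/mol at B3LYP-D3(BJ)/def2-SVP in the gas phase, in electronic energy, between the minima at the two ends of the path.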